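The forecaster could see the two structures and the bonds that change, but it could see no number of the calculation. It had to reason from the drawing alone.

As drawn, from left to right, this step is an allylboration of an aldehyde.

Partner A is `[CH2:3]=[CH:8][CH2:9][B:1]1OCCO1`, which bears B1, C3, C8 and C9, and partner B is `[O:5]=[CH:2]CF`, which bears C2 and O5. In partner A, B1 stands in a five-membered ring with two oxygens and two carbons, and it carries a chain of three carbons, C9, C8 and C3, with the double bond drawn between C8 and C3. In partner B, C2 carries the carbonyl oxygen O5 and a fluoromethyl group. Two bonds form, C3-C2 and B1-O5, and C9-B1 breaks. C8-C9 rises to a double bond, while C3-C8 and O5-C2 each drop to a single bond.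

How hard should the climb be? The forecaster reasoned that the fluoromethyl group would pull electron density from C2 and make that carbon a better acceptor for the allyl terminus. The forecaster judged that the glycol ring on boron would be only mildly donating and would leave B1 a reasonably good acceptor for O5. The forecaster concluded that these features should make the climb an easy one.

Where on the path should the transition state lie? The forecaster argued that a strong carbon-carbon bond and a strong boron-oxygen bond would replace a weaker carbon-boron bond and a carbonyl pi bond. The forecaster concluded that the transition state should come early.

What should the changing bonds look like there? The forecaster expected the forming C3-C2 bond to be still long, and it expected the breaking C9-B1 bond to be stretched only a little from its normal length.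

Now the calculation. Throughout, barriers are counted from the separated molecules; unless something else is named they are given in electronic energy, in the gas phase, at M06-2X/def2-TZVP//B3LYP-D3(BJ)/def2-SVP. The climb from the complex comes out as a barrier of 9.4 kcal/mol in electronic energy above the complex of the two partners at M06-2X/def2-TZVP//B3LYP-D3(BJ)/def2-SVP in the gas phase. The climb from the separated molecules comes out as a barrier of 1.8 kcal/mol in electronic energy above the separated molecules at M06-2X/def2-TZVP//B3LYP-D3(BJ)/def2-SVP in the gas phase. The blind forecast of 10.5 kcal/mol for the barrier in electronic energy above the separated molecules at M06-2X/def2-TZVP//B3LYP-D3(BJ)/def2-SVP in the gas phase was 8.7 kcal/mol too high.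

What does the saddle point look like? The reacting atoms form a ring of six atoms, a chair, and the structure has a single imaginary frequency of 191i cm-1. The carbon-carbon contact shows a C3-C2 distance of 2.37 Å at the transition state. The forecast of 2.25 Å for C3-C2 was 0.12 Å too short, which counts as a hit. The new bond ends with a C3-C2 distance of 1.53 Å at the product end of the path.

The bond to be broken begins with a C9-B1 distance of 1.58 Å at the reactant end of the path. At the saddle point the optimised structure has a C9-B1 distance of 1.68 Å at the transition state. The forecast of 1.75 Å for C9-B1 was 0.07 Å too long, which counts as a hit.

The boron-oxygen contact completes the ring, with a B1-O5 distance of 1.61 Å. It ends with a B1-O5 distance of 1.35 Å at the product end of the path.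

Which atoms carry the motion across the saddle point? C3-C2 makes up 83% of the stretching of the three forming and breaking bonds in the imaginary mode. B1-O5 makes up 12% of the stretching of the three forming and breaking bonds in the imaginary mode, and C9-B1 makes up 4% of the stretching of the three forming and breaking bonds in the imaginary mode.

Does charge pass between the partners? The bond orders are of Wiberg's kind, in the IAO basis and the charges are IAO charges, at B3LYP-D3(BJ)/def2-SVP. Partner B has given up 0.10 e of charge at the transition state, and partner A has taken up 0.10 e of charge at the transition state. The frontier orbitals of the two molecules point the other way, to donation from partner A to partner B: the gap from the HOMO of partner A to the LUMO of partner B at B3LYP-D3(BJ)/def2-SVP, 5.4 eV, is smaller than the gap from the HOMO of partner B to the LUMO of partner A at B3LYP-D3(BJ)/def2-SVP, 8.0 eV.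

How far have the bonds come? The saddle point carries a bond order of 0.24 for C3-C2 at the transition state, a bond order of 0.61 for B1-O5 and a bond order of 0.75 for C9-B1. C3-C2 stands at 24% of its change in bond order, and C9-B1 stands at 21% of its change in bond order. B1-O5 stands at 54% of its change in bond order. The path runs in one stage, and along the path B1-O5 changes before C9-B1. On average the three forming and breaking bonds stand at 33% of their change in bond order at the transition state. The blind forecast that the transition state would be early holds: the transition state is early.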